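`CC[S@@:3]([CH2:5][CH3:6])=[N:9]C(=O)c1cccc(Cl)c1`

To the forecaster, the drawing turned first on the nitrogen N9, bonded to S3. The step as drawn is `CC[S@@:3]([CH2:5][CH3:6])=[N:9]C(=O)c1cccc(Cl)c1>>[CH2:6]=[CH2:5].CC[S:3][NH:9]C(=O)c1cccc(Cl)c1`. The step drawn here, read from left to right, is a syn elimination of a sulfilimine over five centres, the nitrogen taking the beta hydrogen, giving an alkene and a sulfenamide. In the reactant, S3 carries two ethyl groups, and N9 carries an acyl group with a chloro-substituted aryl ring. One of the ethyl groups supplies C5 and C6, and H6 is bonded to C6. The bonds that must change can be read off the drawing: H6-N9 forms, H6-C6 breaks, C5-S3 breaks, S3-N9 drops to a single bond, and C6-C5 rises to a double bond.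

The forecaster reasoned that N9 would act as an internal base toward H6. The forecaster argued that the acyl group and the chloro-substituted ring would draw density from N9 and make the proton transfer cost more. The forecaster reasoned that the same withdrawal would make the sulfur a better acceptor and help C5-S3 to break. The forecaster judged the ethyl group unactivated and expected no conjugation to help the forming alkene. The forecaster judged the barrier from the balance of these effects. For the saddle point, the hydrogen was expected to stand roughly midway between C6 and N9. Both partial bonds should be stretched to about the same extent. The forecaster reasoned that breaking and forming would be comparably advanced and concluded that the transition state would be central.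

The calculation can now be taken in turn, and the level is ωB97M-V/def2-TZVP//B3LYP-D3(BJ)/def2-SVP in the gas phase, the energies are given in electronic energy and a barrier is counted from the reactant at its lowest located minimum, unless something else is named. The overall step carries a reaction energy of 6.5 kcal/mol in electronic energy between the separate, relaxed molecules of the two sides at ωB97M-V/def2-TZVP//B3LYP-D3(BJ)/def2-SVP in the gas phase. How high is the saddle point on the way there? On the geometries optimised at B3LYP-D3(BJ)/def2-SVP, the saddle point's and those of the minima on both sides, the barrier in electronic energy above the reactant at its lowest located minimum in the gas phase comes to 25.6 kcal/mol at B3LYP-D3(BJ)/def2-SVP, 29.8 kcal/mol at B3LYP/6-31G(d), 30.4 kcal/mol at ωB97X-D/def2-SVP, 35.6 kcal/mol at ωB97X-D/def2-TZVP and 36.9 kcal/mol at ωB97M-V/def2-TZVP. The blind forecast of 31.0 kcal/mol for the barrier in electronic energy above the reactant at its lowest located minimum at ωB97M-V/def2-TZVP//B3LYP-D3(BJ)/def2-SVP in the gas phase was 5.9 kcal/mol too low.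

The geometry comes next, beginning with the hydrogen on its carbon. The optimised reactant has an H6-C6 distance of 1.10 Å at the reactant end of the path, and the saddle point has an H6-C6 distance of 1.30 Å at the transition state. The forecast of 1.36 Å for H6-C6 was 0.06 Å too long, which counts as a hit. On the nitrogen side, the sulfenamide has an H6-N9 distance of 1.02 Å at the product end of the path, and the saddle point has an H6-N9 distance of 1.40 Å at the transition state. The forecast of 1.34 Å for H6-N9 was 0.06 Å too short, which counts as a hit. The bond to sulfur shows a C5-S3 distance of 1.83 Å at the reactant end of the path, and then a C5-S3 distance of 2.40 Å at the transition state.

How far has each bond come at that point? The charges are IAO charges and the bond orders are of Wiberg's kind, in the IAO basis, at B3LYP-D3(BJ)/def2-SVP. The two bonds to the moving hydrogen show a bond order of 0.53 for H6-C6 at the transition state and a bond order of 0.37 for H6-N9. Beside them stand a bond order of 0.46 for C5-S3 and a bond order of 1.37 for C6-C5. The sulfur atom carries 0.85 e on S3 at the reactant end of the path and then 0.51 e on S3 at the transition state, while the nitrogen atom carries -0.69 e on N9 at the reactant end of the path and then -0.54 e on N9 at the transition state. H6-N9 has made 42% of its change in bond order, and H6-C6 has made 45% of its change in bond order. C5-S3 has made 51% of its change in bond order. H6-C6 and H6-N9 are about equally far along at the transition state, and along the path H6-C6 and H6-N9 change together. The path runs in one stage. The three forming and breaking bonds have made 46% of their change in bond order on average at the transition state, with a synchronicity of 0.94 at the transition state. The blind forecast that the transition state would be central holds: the saddle point is central.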